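In `COC[CH2:3][CH2:1][S@:7](C)=[O:2]`, S7 bears a methyl group and O2 and is joined to a straight chain of three carbons through C1; the far end of that chain carries a methoxy group. As drawn, the reaction is `COC[CH2:3][CH2:1][S@:7](C)=[O:2]>>COC[CH:3]=[CH2:1].C[S:7][OH:2]`. The step drawn here, read from left to right, is a sulfoxide syn elimination.

The reactant is one neutral molecule, drawn with no formal charges and with S7 as a stereocentre of specified configuration. O2 is bonded to S7 alone and bears no hydrogen. C1 is a methylene carbon: besides its two hydrogens it has S7 on one side and C3 on the other. C3 is a methylene carbon as well. It bears H3, one further hydrogen and C1, and its remaining substituent is a methoxymethyl group, which places the ether oxygen two bonds away from C3. No heteroatom is attached directly to C3. The atoms O2 and H3 lie at the two ends of the connected sequence O2, S7, C1, C3, H3, and all the bond changes of the step lie within that sequence. Two bonds break, H3-C3 and C1-S7, and one forms, H3-O2. C3-C1 rises to a double bond, and S7-O2 drops to a single bond. The methoxy group and the methyl group on S7 take part in none of these changes. One molecule gives two: `[CH2:1]=[CH:3]COC`, an alkene with C1 as its methylene end and the methoxymethyl group on C3, and `C[S:7][OH:2]`, in which S7 holds only the methyl group and O2, and O2 now bears the former H3.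

B3LYP-D3(BJ)/def2-SVP for energies, geometries and harmonic frequencies alike, an ideal gas at 298.15 K and 1 atm; in this class one molecule passes through the saddle point, and barriers count from the reactant at its lowest located minimum. From electronic to Gibbs free energy a barrier adds three changes: zero-point energy, thermal enthalpy, and entropy times minus the temperature. 25.5 kcal/mol in electronic energy, 22.1 kcal/mol in free energy: a correction of -3.4 kcal/mol. In the 66 reactions counted for this class the median correction is -4.0 kcal/mol, four in five from -4.8 kcal/mol to -3.1 kcal/mol; here it lies inside that range. A margin of 0.9 kcal/mol around the electronic barrier less 4.0 kcal/mol took in at least four in five of these reactions: keep it for a further reaction. Here: 25.5 kcal/mol less 4.0 kcal/mol leaves 21.5 kcal/mol, against 22.1 kcal/mol computed: 0.6 kcal/mol apart, inside the margin. With the geometries unchanged, a better level, ωB97M-V/def2-TZVP, gives this step an electronic barrier of 38.0 kcal/mol.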